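Start with the frontier orbitals of the two molecules, and with a name for each: partner A is `[CH:5]#[C:6]C(F)(F)F`, which bears C5 and C6, and partner B is `N#CCO[BH:8]OCC#N`, which bears B8 and H8. The calculation places the HOMO of partner A at -8.9 eV at B3LYP-D3(BJ)/def2-SVP, and beside it the LUMO of partner A at -0.3 eV at B3LYP-D3(BJ)/def2-SVP. The other molecule has the HOMO of partner B at -9.3 eV at B3LYP-D3(BJ)/def2-SVP, together with the LUMO of partner B at -0.4 eV at B3LYP-D3(BJ)/def2-SVP. Which pairing of an occupied with an empty orbital lies closer in energy? The gap from the HOMO of partner A to the LUMO of partner B at B3LYP-D3(BJ)/def2-SVP, 8.5 eV, is smaller than the gap from the HOMO of partner B to the LUMO of partner A at B3LYP-D3(BJ)/def2-SVP, 8.9 eV.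

Now the step as drawn: `FC(F)(F)[C:6]#[CH:5].N#CCO[BH:8]OCC#N>>N#CCO[B:8](OCC#N)[C:6](C(F)(F)F)=[CH2:5]`.

The step drawn here, read from left to right, is a hydroboration of an alkyne by a free monomeric borane, boron and hydrogen adding to one side over four centres.

What has to change? On the left, C6 and C5 are joined by a triple bond. C6 carries the trifluoromethyl group, and C5 is the terminal carbon with its own hydrogen. B8 carries H8 and two oxygen atoms, and each oxygen leads on through a methylene group to a cyano group. Two bonds form, C6-B8 and C5-H8, and one breaks, B8-H8. On the right, C6-C5 is drawn as a double bond, C5 is a methylene end with two hydrogens, and C6 holds both boron and the trifluoromethyl group.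

How long are the three reacting bonds at the saddle point? The optimised structure, which has a single imaginary frequency of 664i cm-1, shows lengths of 1.93 Å for C6-B8 and 1.74 Å for C5-H8 and 1.26 Å for B8-H8 at the transition state. The ends of the path give the scale, with B8-H8 at 1.20 Å at the reactant end of the path, then C6-B8 at 1.59 Å at the product end of the path and C5-H8 at 1.09 Å.

Lengths alone leave open how far each bond has travelled, and for that a measure is needed: the charges are IAO charges and the bond orders are of Wiberg's kind, in the IAO basis, at B3LYP-D3(BJ)/def2-SVP. Which of the two new bonds has come further? The bond order of C6-B8 at the transition state, 0.43, is larger than that of C5-H8, 0.16, and at the transition state, C5-H8 is less advanced than C6-B8. In terms of progress, C6-B8 has made 46% of its change in bond order at the transition state, while C5-H8 has made 17% of its change in bond order. For the bond that breaks, B8-H8 has made 28% of its change in bond order.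

Where on the path does this point lie? The three forming and breaking bonds have made 30% of their change in bond order on average, and the transition state is early. Along the path the bonds change in one stage, with a synchronicity of 0.73 at the transition state.

Which partner gives electrons at this point? Partner A has given up 0.13 e of charge at the transition state, and partner B has taken up 0.13 e of charge at the transition state. On the terminal carbon, the charge runs from -0.12 e on C5 at the reactant end of the path to -0.01 e on C5 at the transition state. On boron, it runs from 0.38 e on B8 at the reactant end of the path to 0.34 e on B8 at the transition state.

How high is the climb to this saddle point? Energies are given in electronic energy at M06-2X/def2-TZVP//B3LYP-D3(BJ)/def2-SVP in the gas phase and a barrier is counted from the complex of the two partners, unless something else is named. The calculation gives a 36.9 kcal/mol barrier in electronic energy above the complex of the two partners at M06-2X/def2-TZVP//B3LYP-D3(BJ)/def2-SVP in the gas phase.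

And where does the step end? Past the saddle point comes a reaction energy that comes to -46.8 kcal/mol in electronic energy between the minima at the two ends of the path at M06-2X/def2-TZVP//B3LYP-D3(BJ)/def2-SVP in the gas phase.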